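`N#C[C:9]1=[CH:3][CH:7]=[CH:5]C1.C[C:1]#[C:2]C#N`

One group is swapped between these two reactions: the ring carbon C9 carries a cyano group in one and an ethyl group in the other, and nothing else in the two structures differs. The cyano member is drawn as `N#C[C:9]1=[CH:3][CH:7]=[CH:5]C1.C[C:1]#[C:2]C#N>>C[C:1]1=[C:2](C#N)[C@@:9]2(C#N)C[C@@H:5]1[CH:7]=[CH:3]2`. The ethyl member starts from the ring `CC[C:9]1=[CH:3][CH:7]=[CH:5]C1` and meets the same partner, `C[C:1]#[C:2]C#N`.

Reading the drawing, the ring holds a diene running from C9 through C3 and C7 to C5, and a methylene carbon closes the ring between C5 and C9. The partner is a triple bond between C1, which bears a methyl group, and C2, which bears a cyano group. Two bonds form, C9-C2 and C5-C1. C9-C3 and C7-C5 each drop to a single bond, C1-C2 drops to a double bond, and C3-C7 rises to a double bond. The reacting atoms make a ring of six atoms at the transition state.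

The varied group therefore sits directly on an atom that gains a new bond. In the cyano member, both ends of C9-C2 carry a cyano group. In the ethyl member, only C2 does.

That leaves three questions. What does the swap do to the barrier? Does the change show up at C9-C2, on the carbon that was altered, or also at C5-C1, at the other end of the diene? And where does each reaction end?

For all the energies here, the level is ωB97M-V/def2-TZVP//B3LYP-D3(BJ)/def2-SVP in the gas phase, the energies are given in electronic energy and a barrier is counted from the separated molecules, unless something else is named. Turning to the barrier, from the ethyl member to the cyano member the barrier in electronic energy above the separated molecules at ωB97M-V/def2-TZVP//B3LYP-D3(BJ)/def2-SVP in the gas phase goes up by 5.5 kcal/mol, from 17.2 kcal/mol to 22.7 kcal/mol.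

Now the two transition states, bond by bond. Bond orders are Wiberg bond orders in the IAO basis, at B3LYP-D3(BJ)/def2-SVP. The bond on the altered carbon is C9-C2, and in the optimised structures C9-C2 at the transition state of the ethyl member, 2.47 Å, is shorter than that bond at the transition state of the cyano member, 2.51 Å. At the other end of the diene the new bond is C5-C1, and there C5-C1 at the transition state of the cyano member, 2.04 Å, is shorter than that bond at the transition state of the ethyl member, 2.08 Å.

Which of the two new bonds has come further within each member? For one member, at the transition state of the ethyl member, C9-C2 is less advanced than C5-C1. For the other, C5-C1 is further along than C9-C2 at the transition state of the cyano member.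

Looking at each structure as a whole, the two members are about the same in the mean share of their change in bond order that the two forming bonds have made and the synchronicity, all at the transition state. As for the position along the path, the transition state is early in both members.

How do the two products compare with their starting materials? The calculation has the reaction energy in electronic energy between the separate, relaxed molecules of the two sides at ωB97M-V/def2-TZVP//B3LYP-D3(BJ)/def2-SVP in the gas phase for the cyano member, -32.3 kcal/mol, is higher than that for the ethyl member, -38.6 kcal/mol.

One more look at the barriers, this time from the method used for the geometries: the barrier in electronic energy above the separated molecules at B3LYP-D3(BJ)/def2-SVP in the gas phase for the cyano member, 17.1 kcal/mol, is higher than that for the ethyl member, 11.8 kcal/mol.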